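`C=CC[N+:5](=[CH2:6])[O-:4].CC/[CH:7]=[CH:8]/C=O`

C6-C7 and O4-C8 are the two bonds that have to be made in `C=CC[N+:5](=[CH2:6])[O-:4].CC/[CH:7]=[CH:8]/C=O>>C=CC[N:5]1[CH2:6][C@@H:7](CC)[C@H:8](C=O)[O:4]1`.

As drawn, from left to right, this step is a 1,3-dipolar cycloaddition of a nitrone to an alkene.

What does each partner bring to those bonds? The nitrone has N5 at its centre, with a formal positive charge. N5 is double-bonded to the methylene carbon C6, singly bonded to O4, which has a formal negative charge, and also carries an allyl group. The alkene partner is an unsaturated aldehyde whose atoms C7 and C8 are joined by a double bond drawn trans. C7 carries an ethyl group, C8 a formyl group, and each has one hydrogen.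

What happens to the double bonds at the reacting atoms? C6-N5 drops to a single bond. C7-C8 drops to a single bond. No pair of atoms is parted.

What stands on the product side? It is one molecule, built on a saturated five-membered ring that runs N5, C6, C7, C8, O4, with O4 bonded back to N5. Neither N5 nor O4 has a formal charge. The allyl group stands on the ring nitrogen N5, and C6 is a ring methylene. C7 bears the ethyl group. C8 bears the formyl group and is bonded to the ring oxygen O4. C7 and C8 are stereocentres, each drawn with a defined configuration.

A reaction energy is the difference between the separate, relaxed molecules of the two sides; both levels are run on one set of geometries, from B3LYP-D3(BJ)/def2-SVP; the comparison is of electronic energies in the gas phase. For this step the calculation gives a reaction energy of -27.0 kcal/mol at B3LYP-D3(BJ)/def2-SVP and of -31.5 kcal/mol at ωB97M-V/def2-TZVP: a shift of -4.5 kcal/mol. Among the 482 steps counted for this class, the median shift is -3.8 kcal/mol, with eight of ten between -6.0 kcal/mol and -2.4 kcal/mol; this step is among those counted and lies inside that span. For a further step of this class, take 3.8 kcal/mol off its reaction energy at B3LYP-D3(BJ)/def2-SVP to estimate the one at ωB97M-V/def2-TZVP, with a margin of 2.2 kcal/mol, that span's farthest reach from its median; what the margin covers is the shift's spread among the counted steps, not the error of either level. For this step the rule yields -27.0 kcal/mol less 3.8 kcal/mol, that is -30.8 kcal/mol, against -31.5 kcal/mol at ωB97M-V/def2-TZVP, 0.7 kcal/mol away, inside the margin.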